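Notes on this step, starting with what sits on the atoms that react. The starting molecule is `CC(=O)OC[c:5]1[n:2][n:7](C)[c:6](=O)[o:9]1`, a five-membered ring built from C5, N2, N7, C6 and O9. C5 carries a methylene group, and that methylene is bonded to the oxygen of an acetate ester, which makes the substituent on C5 an acetoxymethyl group. N7 carries a methyl group. C6 carries an exocyclic carbonyl oxygen. N2 and O9 carry no substituent: each is bonded only to its two ring neighbours. C5 has N2 and O9 as ring neighbours, and C6 has N7 and O9. With labels, the whole step reads `CC(=O)OC[c:5]1[n:2][n:7](C)[c:6](=O)[o:9]1>>CC(=O)OC[C:5]#[N+:2][N-:7]C.O=[C:6]=[O:9]`.

The step drawn here, read from left to right, is a loss of carbon dioxide from a 1,3,4-oxadiazol-2(3H)-one to a nitrile imine.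

Now the account of the bonds, going round the ring. O9 links C5 and C6, and C5-O9 breaks. On the other side of C6, N7-C6 breaks. Those are the two bonds that break in this step, and no bond forms between atoms that were unbonded. With both gone, C6 leaves the ring and takes O9 and its carbonyl oxygen along, so those three atoms make up the carbon dioxide, `O=[C:6]=[O:9]`. C6-O9 rises to a double bond. The atoms that remain are C5, N2 and N7, now an open chain, `CC(=O)OC[C:5]#[N+:2][N-:7]C`. C5-N2 is drawn there as a triple bond. N2 stays joined to N7, and the chain is drawn with a positive formal charge on N2 and a negative formal charge on N7. The starting ring is drawn with no formal charges, and carbon dioxide has none either.

Counting neighbours helps to keep track. C5 starts with three, namely N2, O9 and the methylene, and ends with two, N2 and the methylene. N7 starts with three, namely N2, C6 and its methyl group, and ends with two, N2 and the methyl group. N2 has two neighbours on both sides of the arrow. The acetoxymethyl group stays on C5 and the methyl group stays on N7. None of the ester's own bonds stands among those that change, so one molecule goes in and two come out with that group untouched.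

How far a bond has come means the share that it has made of its change in Wiberg bond order between the path's two ends; energies are electronic, at B3LYP-D3(BJ)/def2-SVP, in the gas phase, counted from the minimum at the reactant end of the path. The step has a barrier of 54.8 kcal/mol and a reaction energy of +38.3 kcal/mol. At the saddle point C5-O9 measures 2.43 Å (bond order 0.12) and N7-C6 measures 1.70 Å (bond order 0.57). On the mean the two breaking bonds have come 70% of their way at the saddle point; the 89 steps of its class computed alike show a median of 70%, eight of ten between 68% and 70%: this step lies at the upper edge of that span, within a point of its end. Up to a reaction energy of +38.3 kcal/mol, their median, these steps make up the less uphill half, with saddle points at a median of 70%; the other half at 69%: within a point of each other: in this class the two halves do not part; this step is of the less uphill half. From class to class: of the 154 classes computed alike, the third whose median reaction energies are the most downhill (-108.0 kcal/mol to -35.0 kcal/mol) has its classes' saddle points at a median of 26%, the middle third 39%, the third at the uphill end (-10.0 kcal/mol to +38.3 kcal/mol) 51%; this step's class, at +38.3 kcal/mol, is of the last third; for related steps textbooks know this direction, the more downhill the earlier the saddle point, as the Hammond postulate. Of every 100 steps of this step's class 99 have the bond in C5-O9's place further along at the saddle point, 0 the one in N7-C6's place, and in 1 the two are level or no call can be made; in this step C5-O9 is the further along. On a next step of this step's class allow for 2 points to either side of the class's median: eight of ten or more of its steps lie within that.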